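`COC(=O)c1ccc([C@@H:9]2[CH:1]=[CH:6][CH2:7][CH:11]=[CH:5]2)cc1>>COC(=O)c1ccc(-[c:9]2[cH:1][cH:6][cH:7][cH:11][cH:5]2)cc1.[H][H]`

`FC(F)[C@@H:9]1[CH:1]=[CH:6][CH2:7][CH:11]=[CH:5]1>>FC(F)[c:9]1[cH:1][cH:6][cH:7][cH:11][cH:5]1.[H][H]`

Each of the two reactions drawn here, read from left to right, is a loss of dihydrogen from a cyclohexa-1,4-diene to an arene.

The single change between the two structures is the group on C9. The 4-(methoxycarbonyl)phenyl member carries a benzene ring there, bound through one ring carbon and bearing a methyl ester at its para position; the difluoromethyl member carries a carbon with two fluorines and one hydrogen. Each reactant is otherwise the same six-membered ring. C9 is a saturated ring carbon bearing the varied group and H9, and C7 is the second saturated ring carbon, bearing H7 and a further hydrogen. C9 is bonded to C1 and C5, C7 is bonded to C6 and C11, and the two double bonds of the ring are C1-C6 and C11-C5. In both members, two bonds break, H9-C9 and C7-H7, and one forms, H9-H7. The varied group stands directly on C9, an atom that loses its bond to H9, and its own bond to C9 neither forms nor breaks. C7 lies across the ring from C9, with two ring carbons between them on either side. In the 4-(methoxycarbonyl)phenyl member, the whole phenyl ring separates the ester from C9. With H9 and H7 gone, C9-C1, C9-C5, C6-C7 and C7-C11 gain double-bond character, and the six ring carbons form a benzene ring. The products are dihydrogen and, for the 4-(methoxycarbonyl)phenyl member, a biphenyl bearing the methyl ester on one ring; for the difluoromethyl member, the organic product is difluoromethylbenzene.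

Electronic energy and the gas phase apply to every barrier here; the geometries come from B3LYP-D3(BJ)/def2-SVP for both levels; either member's barrier starts from the reactant at its lowest located minimum; no lower barrier is named where the two lie within 1.0 kcal/mol.

The 4-(methoxycarbonyl)phenyl member comes to a barrier of 45.2 kcal/mol at B3LYP-D3(BJ)/def2-SVP, the difluoromethyl member to one of 47.9 kcal/mol: the two lie 2.7 kcal/mol apart, and the 4-(methoxycarbonyl)phenyl member has the lower barrier.

At ωB97M-V/def2-TZVP the calculation gives 48.7 kcal/mol for the 4-(methoxycarbonyl)phenyl member and 51.6 kcal/mol for the difluoromethyl member; the gap is 2.9 kcal/mol, and the lower barrier is the 4-(methoxycarbonyl)phenyl member's.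

The change from B3LYP-D3(BJ)/def2-SVP to ωB97M-V/def2-TZVP moves the 4-(methoxycarbonyl)phenyl member's barrier by +3.5 kcal/mol and the difluoromethyl member's by +3.7 kcal/mol: the gap (the difluoromethyl member's barrier less the 4-(methoxycarbonyl)phenyl member's) goes from +2.7 kcal/mol to +2.9 kcal/mol and so moves by 0.2 kcal/mol.

Among 107 counted pairs that 71 reactions of the class form, the sizes of the moves have these medians: 3.6 kcal/mol for a barrier, 0.2 kcal/mol for a gap; for eight of ten gaps the move is 0.4 kcal/mol or less; 45 of the pairs have a gap that is called at B3LYP-D3(BJ)/def2-SVP: at ωB97M-V/def2-TZVP the order is kept in 40 of these, turned round in none and too close to call in 5; this pair is among those counted.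

Turning to a further pair of the class, the gap at B3LYP-D3(BJ)/def2-SVP stands for the gap at ωB97M-V/def2-TZVP, give or take 0.4 kcal/mol in eight cases of ten; a barrier by itself moves by 3.6 kcal/mol in the median, at least twice as far as a gap (0.2 kcal/mol); the 0.4 kcal/mol comes from the spread of the gaps' moves and says nothing of the error of either level.

For this pair the gap's move is 0.2 kcal/mol: within the 0.4 kcal/mol that covers eight cases of ten; and the order stands: the lower barrier is the 4-(methoxycarbonyl)phenyl member's at B3LYP-D3(BJ)/def2-SVP and at ωB97M-V/def2-TZVP.

How often such an estimate holds was counted on some computed cases of the class; for further cases it may hold less often.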